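In `C/[C:9](C[CH:5](N)[CH:3]=O)=[CH:7]\N>>C[C:9]1([CH:7](N)[CH:3]=O)C[CH:5]1N`, with C5-C9 and C3-C7 to be made and C5-C3 to be broken, what does the step do to its atoms, and what margin does its barrier leave for a further step of its class?

The class of this step gathers steps that start from one molecule, drawn from a public data set and recomputed at one level, in each of which, as here, two carbon-carbon bonds form, a carbon-carbon bond breaks and a carbon-carbon double bond becomes a single bond. The class takes in which changing bonds share an atom and leaves out all else in a structure; in size the members go up to 10 non-hydrogen atoms.

The reactant is an open chain of carbon atoms. C9 carries a methyl group, stands in a double bond to C7, and is linked through a methylene carbon to C5. C7 bears an amino group and a hydrogen. C5 bears a second amino group, a hydrogen and the carbon C3, and C3 is the carbon of an aldehyde group, with its hydrogen and its oxygen. C5-C3 breaks, and C3-C7 forms, which bonds the aldehyde carbon to C7. C5-C9 forms between the two carbons that the methylene carbon links, and C9-C7 drops to a single bond. The product holds a three-membered ring of C5, C9 and the methylene carbon. In this ring C9 now bears the methyl group and C7, and C5 bears its amino group and a hydrogen. C7, outside the ring, bears an amino group, a hydrogen and the aldehyde group.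

Measured from the minimum at the reactant end of the path, the two barriers share one level, B3LYP-D3(BJ)/def2-SVP in the gas phase, which also gave geometries and harmonic frequencies; in this class one molecule passes through the saddle point. Zero-point energy is what a molecule's vibrations keep at absolute zero; a barrier takes in its change from starting point to saddle point. With zero-point energy the barrier of this step reads 67.0 kcal/mol, in electronic energy 68.5 kcal/mol: they differ by the correction, -1.5 kcal/mol. Counted over 257 of the class's steps, the correction has a median of -2.0 kcal/mol; the middle four fifths reach from -3.1 kcal/mol to -1.3 kcal/mol; the step told here lies inside that range. With 2.0 kcal/mol taken off, the electronic barrier met the barrier with zero-point energy within 1.1 kcal/mol in at least four of five counted steps; the same serves for a further step of the class. Checked on this step itself: 66.5 kcal/mol from the rule, 67.0 kcal/mol from the calculation, a distance of 0.5 kcal/mol, inside the margin.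

How often such an estimate holds was counted on some computed cases of the class; for further cases it may hold less often.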